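Student: When somebody quotes "the barrier" for a step like this one, which number is that, and how many numbers could it be?

Tutor: We start from the drawing and come to the numbers afterwards. Here is the reaction as drawn: `CC(=O)c1cc[n:3]cc1.C#C[CH2:2][Br:5]>>C#C[CH2:2][n+:3]1ccc(C(C)=O)cc1.[Br-:5]`. On the left, N3 is the nitrogen of a six-membered ring, and the ring carbon opposite it bears an acetyl group. C2 is a methylene carbon with Br5 on one side and the carbon-carbon triple bond on the other. Reading across the arrow, N3-C2 forms and C2-Br5 breaks. Two neutral molecules go in; a cation with its formal charge on N3 and a bromide anion come out. The step drawn here, read from left to right, is a Menshutkin-type alkylation of an azine or azole at nitrogen by an alkyl halide.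

What should such a step cost? From the structures one would expect the acetyl group to lower the electron density at N3 and so make the ring a poorer nucleophile. The forecaster reasoned that the triple bond next to C2 should help the substitution, and that bromide should be a good leaving group. The forecaster concluded that the weakened nucleophile and the activated electrophile would pull against each other, and that the barrier should land between the two influences. For the end of the step, the forecaster expected a downhill reaction. The acetyl group should erode that gain, which would leave the reaction energy less favourable.

To answer your question we need a convention. Energies are given in electronic energy at ωB97M-V/def2-TZVP//B3LYP-D3(BJ)/ma-def2-SVP (with p functions on hydrogen) in a conductor-like polarizable continuum model of acetonitrile and a barrier is counted from the separated molecules, unless something else is named; the geometries were optimised in that medium too. With that settled, the calculation arrives at a barrier of 16.7 kcal/mol at ωB97M-V/def2-TZVP//B3LYP-D3(BJ)/ma-def2-SVP (with p functions on hydrogen) in a conductor-like polarizable continuum model of acetonitrile, in electronic energy, above the separated molecules. The blind forecast of 22.0 kcal/mol for the barrier in electronic energy above the separated molecules at ωB97M-V/def2-TZVP//B3LYP-D3(BJ)/ma-def2-SVP (with p functions on hydrogen) in a conductor-like polarizable continuum model of acetonitrile came out 5.3 kcal/mol too high.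

That count began from the two molecules apart. The reactant end of the path is a different place. The same saddle point then carries a barrier of 18.2 kcal/mol at ωB97M-V/def2-TZVP//B3LYP-D3(BJ)/ma-def2-SVP (with p functions on hydrogen) in a conductor-like polarizable continuum model of acetonitrile, in electronic energy, above the complex of the two partners. Both numbers belong to one saddle point, and the zero is what has moved. The two zeros can also be compared on the level that supplied the geometries. Counted from the complex of the two partners the barrier in electronic energy at B3LYP-D3(BJ)/ma-def2-SVP (with p functions on hydrogen) in a conductor-like polarizable continuum model of acetonitrile is 2.0 kcal/mol higher than counted from the separated molecules. The depth of the complex is no sharp number here: in a double-zeta basis close partners borrow each other's basis functions, and that lowers both the complex and the transition state by a few kcal/mol against the separated molecules.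

Now hold the structures still and change the method that evaluates their energy, which is the third thing a quoted barrier depends on here. Level after level on the same structures (the saddle point and the minima on both sides, from B3LYP-D3(BJ)/ma-def2-SVP (with p functions on hydrogen)), the barrier in electronic energy above the separated molecules in a conductor-like polarizable continuum model of acetonitrile reads 8.9 kcal/mol at B3LYP-D3(BJ)/ma-def2-SVP (with p functions on hydrogen), 13.5 kcal/mol at PBE0-D3(BJ)/def2-TZVP, 16.8 kcal/mol at ωB97X-D/def2-TZVP and 16.7 kcal/mol at ωB97M-V/def2-TZVP.

That leaves the question of where the step leads once the saddle point is passed. The path ends with a -17.0 kcal/mol reaction energy at ωB97M-V/def2-TZVP//B3LYP-D3(BJ)/ma-def2-SVP (with p functions on hydrogen) in a conductor-like polarizable continuum model of acetonitrile, in electronic energy, between the minima at the two ends of the path. Beside it comes a -20.7 kcal/mol reaction energy at B3LYP-D3(BJ)/ma-def2-SVP (with p functions on hydrogen) in a conductor-like polarizable continuum model of acetonitrile, in electronic energy, between the minima at the two ends of the path. A third figure is a -12.7 kcal/mol reaction energy at ωB97M-V/def2-TZVP//B3LYP-D3(BJ)/ma-def2-SVP (with p functions on hydrogen) in a conductor-like polarizable continuum model of acetonitrile, in electronic energy, between the separate, relaxed molecules of the two sides. The blind forecast of -6.0 kcal/mol for the reaction energy in electronic energy between the separate, relaxed molecules of the two sides at ωB97M-V/def2-TZVP//B3LYP-D3(BJ)/ma-def2-SVP (with p functions on hydrogen) in a conductor-like polarizable continuum model of acetonitrile came out 6.7 kcal/mol too high.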